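Student: When someone quotes "the barrier" for furan adding to methacrylonitrile, which number do they mean?

Tutor: Start with the drawn structures. The diene `o1[cH:5][cH:6][cH:1][cH:9]1` is a ring of five atoms in which C5 and C9 each sit next to the oxygen, with C6 and C1 between them on the other side. In the partner `C[C:7](C#N)=[CH2:4]`, C4 is a bare methylene end, while C7 carries both a methyl group and a cyano group. C5-C4 forms and C9-C7 forms. C6-C1 rises to a double bond, and C5-C6, C1-C9 and C4-C7 drop to single bonds. The product `C[C@@]1(C#N)C[C@@H]2C=C[C@H]1O2` is a bicycle with the oxygen as its bridge, and the endo transition state joins the reacting atoms in a ring of six.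

The forecaster reasoned that the cyano group should ease the addition. It reasoned that giving up the stabilisation of the furan ring would add to the climb, and that the fully substituted centre at C7 would add to it as well. For the reaction energy, the forecaster thought that the same lost stabilisation and the bridged skeleton would offset the trade of two pi bonds for two sigma bonds, so that the step should release only some energy.

Now a convention is needed: the level is ωB97M-V/def2-TZVP//B3LYP-D3(BJ)/def2-SVP in the gas phase and the energies are given in electronic energy, unless something else is named; a barrier is counted from the separated molecules. For the saddle point the calculation finds a 21.1 kcal/mol barrier in electronic energy above the separated molecules at ωB97M-V/def2-TZVP//B3LYP-D3(BJ)/def2-SVP in the gas phase. On the height of the climb, the blind forecast of 24.0 kcal/mol for the barrier in electronic energy above the separated molecules at ωB97M-V/def2-TZVP//B3LYP-D3(BJ)/def2-SVP in the gas phase came out 2.9 kcal/mol too high. Across the whole step there is a reaction energy of -13.2 kcal/mol in electronic energy between the separate, relaxed molecules of the two sides at ωB97M-V/def2-TZVP//B3LYP-D3(BJ)/def2-SVP in the gas phase. The blind forecast of -12.0 kcal/mol for the reaction energy in electronic energy between the separate, relaxed molecules of the two sides at ωB97M-V/def2-TZVP//B3LYP-D3(BJ)/def2-SVP in the gas phase came out 1.2 kcal/mol too high, which counts as a hit.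

The same saddle point carries other numbers. With vibrations at rest included, going from electronic energy to electronic energy with zero-point energy at B3LYP-D3(BJ)/def2-SVP in the gas phase raises the barrier, counted from the separated molecules, by 1.5 kcal/mol. The enthalpy of activation is the heat content of the transition state minus that of the reactants, thermal terms included. For it, going from electronic energy to enthalpy at B3LYP-D3(BJ)/def2-SVP in the gas phase moves the barrier, counted from the separated molecules, by 0.7 kcal/mol, which counts as about the same. The next kind of energy comes out as a 35.3 kcal/mol barrier in free energy (harmonic, 1 atm) above the separated molecules at ωB97M-V/def2-TZVP//B3LYP-D3(BJ)/def2-SVP in the gas phase. Treating the soft vibrations differently yields a 35.4 kcal/mol barrier in free energy (low modes after Grimme, 1 atm) above the separated molecules at ωB97M-V/def2-TZVP//B3LYP-D3(BJ)/def2-SVP in the gas phase. With the other standard state one has a 33.5 kcal/mol barrier in free energy (low modes after Grimme, 1 M) above the separated molecules at ωB97M-V/def2-TZVP//B3LYP-D3(BJ)/def2-SVP in the gas phase.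

Last, keep the geometries and change the method: the barrier in electronic energy above the separated molecules in the gas phase, always with the saddle point and the minima on both sides as optimised at B3LYP-D3(BJ)/def2-SVP, comes to 17.3 kcal/mol at B3LYP-D3(BJ)/def2-SVP, 18.8 kcal/mol at M06-2X/6-311+G(d,p), 17.2 kcal/mol at M06-2X/6-31G(d), 21.0 kcal/mol at ωB97X-D/6-311+G(d,p) and 21.1 kcal/mol at ωB97M-V/def2-TZVP.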